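Which groups sit on the reacting atoms of `CC(=O)[N-:9]/[N+:7](C)=[N:5]/C(F)F` and `C[CH:8]=[CH2:4]`? N9 carries the acetyl group and a formal negative charge, N7 carries a methyl group and a formal positive charge, and N5 carries the difluoromethyl group. In the alkene, C8 bears the methyl group and C4 is the methylene end.

What do these atoms do? The step as drawn is `CC(=O)[N-:9]/[N+:7](C)=[N:5]/C(F)F.C[CH:8]=[CH2:4]>>CC(=O)[N:9]1[N:7](C)[N:5](C(F)F)[CH2:4][C@@H:8]1C`. As drawn, from left to right, this step is a 1,3-dipolar cycloaddition of an azimine to an alkene. N5-C4 forms, N9-C8 forms, and C4-C8 drops to a single bond, as does N5-N7. The atoms N9, N7, N5, C4 and C8 close a ring of five atoms.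

How hard should the climb be? The forecaster reasoned that the dipole would have to bend and the alkene would have to give up its pi bond ahead of the new bonds. It thought the acetyl group would spread the charge on N9 and steady the reactant, which would raise the barrier a little. It reasoned that the difluoromethyl group would lower the electron density at N5 and help the bonds form unevenly.

How much energy should the step release? The forecaster expected a step that runs downhill, with two strong carbon-nitrogen bonds replacing a carbon-carbon pi bond and a nitrogen-nitrogen pi bond in a dipole that was not strongly stabilised. It expected the weak nitrogen-nitrogen single bonds of the ring to temper that gain.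

What does the calculation say about the climb? The setting, unless another is named: electronic energy, ωB97M-V/def2-TZVP//B3LYP-D3(BJ)/def2-SVP, the gas phase, with a barrier measured from the separated molecules. This step's numbers are for its endo transition state. The saddle point stands at a 13.1 kcal/mol barrier above the separated molecules, in electronic energy at ωB97M-V/def2-TZVP//B3LYP-D3(BJ)/def2-SVP in the gas phase. The blind forecast of 18.0 kcal/mol for the barrier in electronic energy above the separated molecules at ωB97M-V/def2-TZVP//B3LYP-D3(BJ)/def2-SVP in the gas phase came out 4.9 kcal/mol too high.

What happens to that number as the kind of energy changes? Zero-point energy enters with a 14.9 kcal/mol barrier above the separated molecules, in electronic energy with zero-point energy at ωB97M-V/def2-TZVP//B3LYP-D3(BJ)/def2-SVP in the gas phase. Enthalpy comes next, with a 14.0 kcal/mol barrier above the separated molecules, in enthalpy at ωB97M-V/def2-TZVP//B3LYP-D3(BJ)/def2-SVP in the gas phase. The step to free energy brings a 28.2 kcal/mol barrier above the separated molecules, in free energy (harmonic, 1 atm) at ωB97M-V/def2-TZVP//B3LYP-D3(BJ)/def2-SVP in the gas phase. The other standard state gives a 26.3 kcal/mol barrier above the separated molecules, in free energy (harmonic, 1 M) at ωB97M-V/def2-TZVP//B3LYP-D3(BJ)/def2-SVP in the gas phase.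

The treatment of low modes after Grimme gives each vibration an entropy between that of a harmonic oscillator and that of a free rotor, closer to the rotor the softer the vibration, while zero-point energy and enthalpy stay harmonic. With that treatment the saddle point stands at a 28.3 kcal/mol barrier above the separated molecules, in free energy (low modes after Grimme, 1 atm) at ωB97M-V/def2-TZVP//B3LYP-D3(BJ)/def2-SVP in the gas phase. Its counterpart in the other standard state is a 26.4 kcal/mol barrier above the separated molecules, in free energy (low modes after Grimme, 1 M) at ωB97M-V/def2-TZVP//B3LYP-D3(BJ)/def2-SVP in the gas phase.

What do other levels give for the same structures? On the geometries optimised at B3LYP-D3(BJ)/def2-SVP, the saddle point's and those of the minima on both sides, the barrier in electronic energy above the separated molecules in the gas phase comes to 5.6 kcal/mol at B3LYP-D3(BJ)/def2-SVP, 7.6 kcal/mol at M06-2X/6-31G(d), 4.9 kcal/mol at PBE0-D3(BJ)/def2-SVP, 9.2 kcal/mol at ωB97X-D/def2-SVP and 13.1 kcal/mol at ωB97M-V/def2-TZVP. Taken one at a time, with B3LYP-D3(BJ)/def2-SVP as the reference, M06-2X/6-31G(d)//B3LYP-D3(BJ)/def2-SVP gives a barrier, counted from the separated molecules, that is 2.0 kcal/mol higher, in electronic energy in the gas phase. Next, with B3LYP-D3(BJ)/def2-SVP as the reference, ωB97X-D/def2-SVP//B3LYP-D3(BJ)/def2-SVP gives a barrier, counted from the separated molecules, that is 3.6 kcal/mol higher, in electronic energy in the gas phase. Finally, with B3LYP-D3(BJ)/def2-SVP as the reference, PBE0-D3(BJ)/def2-SVP//B3LYP-D3(BJ)/def2-SVP moves the barrier, counted from the separated molecules, by no more than 0.7 kcal/mol, in electronic energy in the gas phase: the two values count as about the same.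

Where does the step lead? The path closes with a reaction energy that comes to -41.4 kcal/mol between the minima at the two ends of the path, in electronic energy at ωB97M-V/def2-TZVP//B3LYP-D3(BJ)/def2-SVP in the gas phase. The geometry's own level gives a reaction energy that comes to -37.3 kcal/mol between the minima at the two ends of the path, in electronic energy at B3LYP-D3(BJ)/def2-SVP in the gas phase. The calculation also holds a reaction energy that comes to -52.0 kcal/mol between the separate, relaxed molecules of the two sides, in electronic energy at ωB97M-V/def2-TZVP//B3LYP-D3(BJ)/def2-SVP in the gas phase. The blind forecast of -35.0 kcal/mol for the reaction energy in electronic energy between the separate, relaxed molecules of the two sides at ωB97M-V/def2-TZVP//B3LYP-D3(BJ)/def2-SVP in the gas phase came out 17.0 kcal/mol too high.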